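The forecaster saw the two structures and the bonds that change, and it saw no number from the calculation. What it had in front of it was a single labelled step. That step is `C[S@@:3]([CH2:8][C:7](Cl)=[CH2:9])=[N:1]C(=O)C1CCCC1>>C[S:3][N:1](C(=O)C1CCCC1)[CH2:9][C:7](Cl)=[CH2:8]`.

The step drawn here, read from left to right, is a [2,3] rearrangement of an allyl sulfilimine to an N-allyl sulfenamide.

What can be read off the drawing? On the left, S3 carries a methyl group, the methylene carbon C8 and a double bond to N1, and N1 bears the acyl group with its cyclopentane ring. C8 is joined to C7, which carries the chlorine and a double bond to the terminal carbon C9. On the right, N1 holds S3, the acyl group and C9. C9-N1 forms and C8-S3 breaks, while C7-C8 rises to a double bond and C9-C7 and S3-N1 each drop to a single bond.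

How high should the barrier be? The forecaster pictured one shift of the allyl group from sulfur to nitrogen, with no intermediate. It pictured the sulfur-nitrogen bond supplying the electron pair for the new carbon-nitrogen bond. The forecaster reasoned that delocalisation of the nitrogen lone pair into the acyl group would temper its nucleophilicity and raise the barrier slightly. The forecaster thought that the chlorine on C7 should disfavour positive character as the sulfur-carbon bond loosened, mistakenly placing that character at C7 rather than at the ends of the allyl unit, C8 and C9. It also thought that the chlorine should lower the energy of the alkene orbital that nitrogen attacks. The forecaster judged that these two effects would roughly cancel. It concluded that the step should be thermally accessible.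

How long should the two bonds be at the transition state? The forecaster reasoned that sulfur-carbon bonds were long and soft, so the breaking bond should be stretched. The forming carbon-nitrogen bond should still be some way from its final length.

What should the transition state look like? The forecaster reasoned that the neutral amide product should make the step clearly exothermic. It argued that this should pull the transition state toward the reactant. It also reasoned that both bonds would be substantially reorganised, and it concluded that the transition state should be central.

Now the energies. Unless something else is named, an energy here is an enthalpy at ωB97M-V/def2-TZVP on geometries from B3LYP-D3(BJ)/def2-SVP in the gas phase and a barrier is counted from the reactant at its lowest located minimum. The computed climb comes to a 23.7 kcal/mol barrier at ωB97M-V/def2-TZVP//B3LYP-D3(BJ)/def2-SVP in the gas phase, in enthalpy, above the reactant at its lowest located minimum. The blind forecast of 21.0 kcal/mol for the barrier in enthalpy above the reactant at its lowest located minimum at ωB97M-V/def2-TZVP//B3LYP-D3(BJ)/def2-SVP in the gas phase turned out 2.7 kcal/mol too low.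

And the whole step? Here the calculation gives a -19.7 kcal/mol reaction energy at ωB97M-V/def2-TZVP//B3LYP-D3(BJ)/def2-SVP in the gas phase, in enthalpy, between the reactant and the product, each at its lowest located minimum.

Next, the breaking bond. The optimised path has C8-S3 at 1.87 Å at the reactant end of the path and C8-S3 at 2.42 Å at the transition state. The forecast of 2.40 Å for C8-S3 turned out 0.02 Å too short, which counts as a hit.

Then the forming bond. The computed structures have C9-N1 at 1.46 Å at the product end of the path and C9-N1 at 2.29 Å at the transition state. The forecast of 2.10 Å for C9-N1 turned out 0.19 Å too short.

What happens to the charges on the two atoms that trade the allyl group? Bond orders are Wiberg bond orders in the IAO basis and charges are IAO charges, at B3LYP-D3(BJ)/def2-SVP. The calculation pairs a charge of 0.88 e on S3 at the reactant end of the path with a charge of 0.59 e on S3 at the transition state. For nitrogen, it pairs a charge of -0.71 e on N1 at the reactant end of the path with a charge of -0.57 e on N1 at the transition state.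

How far has each bond come? The saddle-point structure carries C9-N1 with a bond order of 0.28 and C8-S3 with a bond order of 0.39. Within the allyl unit it carries C7-C8 with a bond order of 1.39 and C9-C7 with a bond order of 1.51. C9-N1 has made 28% of its change in bond order, and C8-S3 has made 55% of its change in bond order. C8-S3 is further along than C9-N1 at the transition state. On average the two forming and breaking bonds stand at 41% of their change in bond order at the transition state. The blind forecast that the transition state would be central holds: the transition state is central.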